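`C[C:7]#[N+:1][CH-:6][C:3](Oc1ccccc1)=[CH2:4]>>C[C:7]1=[N:1][CH:6]=[C:3](Oc2ccccc2)[CH2:4]1`

`CC(C)[C:3](=[CH2:4])[CH-:6][N+:1]#[C:7]C>>CC(C)[C:3]1=[CH:6][N:1]=[C:7](C)[CH2:4]1`

One class holds both reactions shown: taken from left to right as drawn, either one is a 1,5-electrocyclisation of a C-vinyl nitrile ylide.

The phenoxy member and the isopropyl member share one chain of five atoms on the left-hand side, C7, N1, C6, C3 and C4, with a methyl group on C7 at one end and a methylene carbon, C4, at the other. This chain is open, with a formal positive charge on N1 and a formal negative charge on C6. The right-hand side of each reaction holds a neutral five-membered ring made up of these five atoms. The one new bond is C7-C4, which closes the ring. No pair of atoms bonded on the left-hand side is parted on the right-hand side. C7-N1 is a triple bond on the left-hand side and a double bond on the right-hand side. C3-C4 drops to a single bond. C6-C3 rises to a double bond. The one group that is changed is the substituent on C3: the phenoxy member has a phenoxy group there, joined through its oxygen, and the isopropyl member has an isopropyl group, joined through its central carbon. C3 is an atom whose bonds change, and it is bonded to C4, an end of the new bond. The group stands on C3 on both sides of each reaction.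

Neither the kind of energy nor the medium changes: each number is an electronic reaction energy in the gas phase; right-hand side less left-hand side, taken between the reactant and the product, each at its lowest located minimum: that is either member's reaction energy; lower means further towards the negative; at 1.0 kcal/mol or less apart, two reaction energies are too close to call; the same structures, those optimised at B3LYP-D3(BJ)/def2-SVP, are used at both levels. The phenoxy member's reaction energy at B3LYP/def2-SVP amounts to -38.0 kcal/mol, the isopropyl member's to -41.0 kcal/mol: a difference of 3.0 kcal/mol, and the isopropyl member lies lower. At B3LYP-D3(BJ)/def2-SVP, -38.9 kcal/mol is computed as the reaction energy of the phenoxy member, -41.2 kcal/mol as that of the isopropyl member; the isopropyl member's reaction energy is the lower of the two, by 2.3 kcal/mol. Subtracting the phenoxy member's reaction energy from the isopropyl member's gives the energy of a formal exchange: the isopropyl member's reaction forwards, the phenoxy member's backwards. The step from B3LYP/def2-SVP to B3LYP-D3(BJ)/def2-SVP changes the reaction energy of the phenoxy member by -0.9 kcal/mol and that of the isopropyl member by -0.2 kcal/mol; that takes the difference from -3.0 kcal/mol to -2.3 kcal/mol: a change of 0.7 kcal/mol. Within the class (121 counted pairs from 108 reactions), the median shift of a reaction energy is 0.9 kcal/mol in size, the median change of a difference 0.5 kcal/mol; eight in ten differences change by 0.9 kcal/mol or less; 87 pairs can be ranked at B3LYP/def2-SVP, and at B3LYP-D3(BJ)/def2-SVP the ranking is unchanged in 78, reversed in none and lost, as too close, in 9; this pair is one of the pairs counted for the class. For a pair of the class that was not counted, estimate the difference at B3LYP-D3(BJ)/def2-SVP by the one at B3LYP/def2-SVP; eight times out of ten the two lie within 0.9 kcal/mol; the lower member stays the lower in 78 of 87 pairs that can be ranked; a difference changes by 0.5 kcal/mol in the median, a reaction energy on its own shifts by 0.9 kcal/mol: more, though not twice as much; the counts compare one setting with the other and give no verdict on either level. For this pair the rule is off by 0.7 kcal/mol, a miss within the 0.9 kcal/mol that covers eight pairs in ten; the isopropyl member stays the lower member, at B3LYP/def2-SVP and at B3LYP-D3(BJ)/def2-SVP.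

How often such an estimate holds was counted on some computed cases of the class; for further cases it may hold less often.

On the same geometries the more reliable ωB97M-V/def2-TZVP gives reaction energies of -47.1 kcal/mol for the phenoxy member and -50.1 kcal/mol for the isopropyl member.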